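`[CoH:4]<-1(<-[C-]#[O+])(<-[C-]#[O+])(<-[CH:5](CN2/C(SCC2=O)=N/N=C2\C[C@H]3CC[C@]2(C)C3(C)C)=[CH2:2]1)<-[C-:3]#[O+]`

The organic partner is an allyl group on the ring nitrogen of a thiazolidinone, and its alkene, C5-C2, is held side-on by Co4. The thiazolidinone also carries a ring carbonyl and a sulfur, and its far end is an azine leading to a camphor skeleton. The step, from an alkene hydride complex of cobalt to a cobalt alkyl, is this: `[CoH:4]<-1(<-[C-]#[O+])(<-[C-]#[O+])(<-[CH:5](CN2/C(SCC2=O)=N/N=C2\C[C@H]3CC[C@]2(C)C3(C)C)=[CH2:2]1)<-[C-:3]#[O+]>>[Co:4]([CH2:2][CH2:5]CN1C(CS/C1=N\N=C1\[C@@]2(C)C([C@H](CC2)C1)(C)C)=O)(<-[C-]#[O+])(<-[C-]#[O+])<-[C-:3]#[O+]`. The step is a hydride shift from cobalt to the inner carbon of a bound alkene. Here C5 is the inner alkene carbon, the one carrying the methylene that leads to the ring nitrogen, and C2 is the terminal carbon, which ends as the alkyl carbon on Co4. In the starting complex Co4 holds three carbon monoxide ligands, and H4 sits on the same metal. Geometries and energies were produced by a neural network potential, OrbMol v2; OrbMol v2 imitates ωB97M-V/def2-TZVPD, and a small network trained at this level on like steps corrected both geometries and energies.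

The drawing leaves several questions open. Must the alkene turn before H4 can move? At the start the alkene is already lined up with the bond from Co4 to H4. Where does the carbon monoxide ligand of C3 stand relative to H4? At the start C3 stands opposite H4 on Co4, and at the end it stands beside H4. Does the metal let go of H4 and C5 once they are bonded? It is not drawn, but at the end H4 and C5 are still held by Co4, an agostic contact. Which spin state applies? The complex was computed as a singlet throughout.

Now the shape at each point. C5-H4 forms, and Co4-H4 and Co4-C5 pass into an agostic contact. Does H4 leave the metal early or late? Co4-H4 goes from 1.48 Å before the step to 1.50 Å in the transition structure and to 1.75 Å after the step, and C5-H4 is 1.66 Å in the transition structure and 1.17 Å after the step. Does C5 stay on the metal while H4 reaches it? Before the step Co4-C5 is 2.22 Å, at the saddle point 2.14 Å, after the step 2.23 Å. What happens to the alkene bond itself? Before the step C5-C2 is 1.36 Å, at the saddle point 1.40 Å, after the step 1.51 Å. How does the terminal carbon settle on the metal? Co4-C2 moves from 2.09 Å in the transition state to 1.97 Å after the step. How do the angles around the moving hydrogen read? The angle C2-Co4-H4 measures 89° at the saddle point, and at the transition state the angle Co4-H4-C5 comes to 85°.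

Now the energies. Gas-phase electronic energy is meant, counted from the starting minimum. The hydride shift needs a climb of 1.6 kcal/mol to the saddle point. A single starting conformer lies behind the barrier. The end lies 8.2 kcal/mol below the start, which leaves a return barrier of 9.8 kcal/mol. How firm is the forward climb? In one direction, forward or back, the barrier is near the error of the method. Zero-point energy is left out of the electronic energies, while a hydrogen moves in this step. What else could happen to this complex? Forms with the ligands rearranged were not computed. No other reactive group of the molecule was examined. The calculation did not choose which carbon ends on cobalt; the drawing set it.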